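The question is how high the barrier of the step `F/[CH:1]=[CH:7]/[CH:8]=[CH2:4].C[C:3](C)=[CH:5]C=O>>C[C:3]1(C)[C@@H:1](F)[CH:7]=[CH:8][CH2:4][C@@H:5]1C=O` stands and how far its transition state has come. A forecaster could see the structures of both sides, the bonds that change, the level and the medium, and it could see no number of the calculation. As drawn, from left to right, this step is a Diels-Alder reaction. Partner A is `[CH2:4]=[CH:8]/[CH:7]=[CH:1]/F`, which bears C1, C4, C7 and C8, and partner B is `C[C:3](C)=[CH:5]C=O`, which bears C3 and C5.

In the drawing, C4-C5 and C1-C3 form and close a ring of six carbons. C7-C1, C4-C8 and C5-C3 each drop to a single bond, and C8-C7 rises to a double bond. C1 bears the fluorine, C3 bears two methyl groups, and C5 bears the aldehyde group and one hydrogen.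

The forecaster reasoned that electron density would flow from partner A toward partner B, with the aldehyde group drawing it. It mistook C5 for the better acceptor from the unsubstituted end C4, though in an enal the better acceptor is the β carbon, here C3. The forecaster judged the approach of C1 to C3 to be costly and electronically unfavourable, since it supposed, probably wrongly, that the two methyl groups would push electron density onto C3 (they tend to polarise the π bond toward C5). On the forecaster's reasoning, C4-C5 should therefore be well formed at the transition state, and C1-C3 should lag far behind. The forecaster concluded that one advanced bond and one hardly started bond would give a transition state that is central overall. The forecaster thought that fluorine on C1 would help partner A only weakly. It judged the placing of fluorine and the aldehyde group to be a poor electronic match. The forecaster reasoned that the cost at C3 and the distortion of partner A into its reacting form would add to these drawbacks and push the barrier up.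

The calculation finds a saddle point with a single imaginary frequency of 474i cm-1, and the path runs in one stage. The reacting atoms form a ring of six atoms there, in an exo arrangement with the carbonyl group s-cis. The optimised structure has a C4-C5 distance of 2.34 Å at the transition state. The forecast of 2.05 Å for C4-C5 is 0.29 Å shorter than the calculated value. At the fluorinated carbon it has a C1-C3 distance of 2.16 Å. The forecast of 2.80 Å for C1-C3 is 0.64 Å longer than the calculated value. The product end of the path has a C4-C5 distance of 1.53 Å at the product end of the path and a C1-C3 distance of 1.54 Å. In the motion across the saddle point, C4-C5 makes up 42% of the stretching of the two forming bonds in the imaginary mode, and C1-C3 makes up 58% of the stretching of the two forming bonds in the imaginary mode.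

The bonds themselves come next. By bond order is meant the Wiberg bond order in the IAO basis, by charge the IAO charge, at B3LYP-D3(BJ)/def2-SVP. The saddle point shows C4-C5 with a bond order of 0.31 at the transition state and C1-C3 with a bond order of 0.38. The three reacting double bonds of the drawing stand at C4-C8 with a bond order of 1.52, C7-C1 with a bond order of 1.42 and C5-C3 with a bond order of 1.37. The link between the two double bonds of partner A shows C8-C7 with a bond order of 1.39. C4-C5 has covered 32% of the way to its product bond order, and C1-C3 has covered 40% of the way to its product bond order. On average the two forming bonds stand at 36% of their change in bond order. The blind forecast that the transition state would be central does not hold: the saddle point is early.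

Now the energies. What follows is electronic energy at M06-2X/def2-TZVP on geometries from B3LYP-D3(BJ)/def2-SVP in the gas phase, with each barrier counted from the separated molecules, wherever nothing else is named. The step as a whole comes with a -42.4 kcal/mol reaction energy in electronic energy between the separate, relaxed molecules of the two sides at M06-2X/def2-TZVP//B3LYP-D3(BJ)/def2-SVP in the gas phase. Each partner pays a distortion energy on the way to the saddle point, and the electronic distortion energy of partner A at B3LYP-D3(BJ)/def2-SVP in the gas phase, 21.1 kcal/mol, is larger than that of partner B, 13.6 kcal/mol. The 21.1 kcal/mol of electronic energy to distort partner A, the 13.6 kcal/mol of electronic energy to distort partner B and the electronic interaction energy of -20.0 kcal/mol between them add up to the barrier of 14.7 kcal/mol in electronic energy above the separated molecules at B3LYP-D3(BJ)/def2-SVP in the gas phase. The two partners face a barrier of 19.6 kcal/mol in electronic energy above the separated molecules at M06-2X/def2-TZVP//B3LYP-D3(BJ)/def2-SVP in the gas phase. The blind forecast of 26.0 kcal/mol for the barrier in electronic energy above the separated molecules at M06-2X/def2-TZVP//B3LYP-D3(BJ)/def2-SVP in the gas phase lies 6.4 kcal/mol over the calculated value.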